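`C/[C:6](O)=[N:9]\[CH:5]=[CH:1]\C`

The bonds at stake, C6-C1, C5-C1, C5-N9 and C6-N9, are read from the reaction `C/[C:6](O)=[N:9]\[CH:5]=[CH:1]\C>>C[C:6]1(O)[N:9]=[CH:5][CH:1]1C`. A carbon-carbon bond forms, a carbon-nitrogen single bond becomes a double bond, a carbon-carbon double bond becomes a single bond and a carbon-nitrogen double bond becomes a single bond: this pattern the step shares with the other members of its class, steps that start from one molecule, all from a public data set, all recomputed alike. The sorting looks at the changing bonds and at which of them share an atom, at nothing beyond in the molecule; the members hold up to 10 non-hydrogen atoms. The reactant is a neutral, open-chain azadiene in which C1 is joined to C5 by a double bond, C5 to N9 by a single bond, and N9 to C6 by a double bond. C1 carries a methyl group and one hydrogen, C5 carries one hydrogen, and N9 carries no substituent. C6 carries a methyl group and a hydroxyl group, and with that hydroxyl group the C6 end of the chain is drawn as an imidic acid. The two ends of the four-atom chain are C1 and C6, and the one new sigma bond joins them: C6-C1 forms. In the same step C5-C1 drops to a single bond, C5-N9 rises to a double bond and C6-N9 drops to a single bond. At the saddle point the reacting atoms form a ring of four atoms. The product is a four-membered ring with one double bond; C6 is now a saturated ring carbon bearing the methyl and hydroxyl groups, and C1 is a saturated ring carbon bearing its methyl group and one hydrogen. The geometries come from B3LYP-D3(BJ)/def2-SVP; the barriers, electronic energies in the gas phase, count from the minimum at the reactant end of the path. At M06-2X/def2-TZVP this step's barrier is 42.3 kcal/mol, at ωB97M-V/def2-TZVP 40.4 kcal/mol: a move by -1.9 kcal/mol. Among the 289 steps of its class computed alike the median move is -2.1 kcal/mol; between -2.8 kcal/mol and -1.5 kcal/mol lie eight of ten: this step lies inside that span. For a next step of this class computed alike, add the class's median to its barrier at M06-2X/def2-TZVP and allow 0.7 kcal/mol either way for the barrier at ωB97M-V/def2-TZVP: it held in eight of ten or more of these steps. With nothing added this step's barriers at M06-2X/def2-TZVP and at ωB97M-V/def2-TZVP lie 1.9 kcal/mol apart; with the median added the sum reads 40.2 kcal/mol and misses by 0.2 kcal/mol: within the allowance. This step is one of the 289 steps counted.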